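`[N-:8]=[N+:2]=[N-:6].Cc1ccc([CH2:1][S+:4](C)C)cc1`

We have two bonds to deal with on this board: N8-C1 has to form and C1-S4 has to break. Let us write the reaction out with its labels: `[N-:8]=[N+:2]=[N-:6].Cc1ccc([CH2:1][S+:4](C)C)cc1>>Cc1ccc([CH2:1][N:8]=[N+:2]=[N-:6])cc1.C[S:4]C`. As drawn, from left to right, this step is a bimolecular nucleophilic substitution at an onium salt by an anion.

Start on the left. The three nitrogens form a chain, N8, N2, N6, with N2 in the middle; N2 is drawn with a positive charge and both end atoms with a negative one. In the other partner, C1 is a methylene carbon attached to a six-membered benzene ring, and that ring carries a methyl group para to C1. S4 bears C1 and two methyl groups, and the positive charge of that partner is drawn on S4. Now the right side. N8 is joined to C1 and is drawn neutral, the chain of three nitrogens is intact, and the ring with its methyl group is untouched. S4 has kept its two methyl groups and stands apart as the neutral sulfide `CSC`. So C1 exchanges one neighbour for another: sulfur on the left, nitrogen on the right.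

To follow this along a path we need two conventions on the board. Energies are given in electronic energy at B3LYP-D3(BJ)/ma-def2-SVP (with p functions on hydrogen) in a conductor-like polarizable continuum model of acetonitrile and a barrier is counted from the complex of the two partners, unless something else is named; the geometries were optimised in that medium too. As for the bonds, by bond order is meant the Wiberg bond order in the IAO basis, by charge the IAO charge.

We begin at the reactant end and watch two pairs of atoms, N8 with C1 and C1 with S4. Once 1% of the stretch of the path in which the bonds change lies behind, the electronic energy at B3LYP-D3(BJ)/ma-def2-SVP (with p functions on hydrogen) in a conductor-like polarizable continuum model of acetonitrile has come to 5.8 kcal/mol above the complex of the two partners; N8-C1 measures 2.88 Å (bond order 0.02), C1-S4 measures 1.98 Å (0.84).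

Where does the transition state lie? 45% of the stretch of the path in which the bonds change lies before the transition state.

How high is that climb? The calculation finds a 14.2 kcal/mol barrier at B3LYP-D3(BJ)/ma-def2-SVP (with p functions on hydrogen) in a conductor-like polarizable continuum model of acetonitrile, in electronic energy, above the complex of the two partners. Beside it we write a 21.7 kcal/mol barrier at ωB97M-V/def2-TZVP//B3LYP-D3(BJ)/ma-def2-SVP (with p functions on hydrogen) in a conductor-like polarizable continuum model of acetonitrile, in electronic energy, above the complex of the two partners.

Which of the two bonds has come further at the transition state? C1-S4 is further along than N8-C1 at the transition state.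

Do C1-S4 and N8-C1 change together, or one after the other? Along the path C1-S4 changes before N8-C1.

And where on the stretch does each of them reach the midpoint of its change? C1-S4 reaches half of its change at 36% of the stretch of the path in which the bonds change, and N8-C1 reaches half of its change at 70% of that stretch. Along the path the bonds change in one stage.

Now we return to N8 and C1, and to C1 and S4, once more. Once 98% of the stretch of the path in which the bonds change lies behind, the electronic energy at B3LYP-D3(BJ)/ma-def2-SVP (with p functions on hydrogen) in a conductor-like polarizable continuum model of acetonitrile has come to 3.7 kcal/mol below the complex of the two partners; N8-C1 measures 1.60 Å (bond order 0.83), C1-S4 measures 3.08 Å (0.02). The point at 98% of that stretch is not the path's end: its energy stands 6.7 kcal/mol above the minimum at the product end of the path. The calculation gives a reaction energy of -10.4 kcal/mol at B3LYP-D3(BJ)/ma-def2-SVP (with p functions on hydrogen) in a conductor-like polarizable continuum model of acetonitrile, in electronic energy, between the minima at the two ends of the path.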